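`C/[N:3]=[CH:4]/[C:9]([N+](=O)[O-])=[CH:6]\[O:5][C:8](C)=O`

What happens to this acyl shift when the nitro group on C9 is swapped for a cyclopropyl group?

Let us begin with what the drawing shows, here for the nitro member: `C/[N:3]=[CH:4]/[C:9]([N+](=O)[O-])=[CH:6]\[O:5][C:8](C)=O>>C[N:3](/[CH:4]=[C:9](/[N+](=O)[O-])[CH:6]=[O:5])[C:8](C)=O`. Read the reactant from the left. N3 carries a methyl group and is double-bonded to C4. C4 is joined to C9, C9 is double-bonded to C6, and C6 is joined to O5. O5 carries the acetyl group, whose carbonyl carbon is C8. In the product, C8 sits on N3 and C6 is an aldehyde carbon. So the new bond is N3-C8, and O5-C8 breaks. Along the chain, N3-C4 drops to a single bond and C4-C9 rises to a double bond, while C9-C6 drops to a single bond and C6-O5 rises to a double bond.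

The group that varies stands on C9. C9 neither gains nor loses a bond, and it stands two bonds away from N3 and two bonds away from O5. The other partner is the same molecule with that one group changed: `C/N=C/C(=C\OC(C)=O)C1CC1`.

The forecaster pictured a transition state with negative charge building on O5 and C9. It expected the nitro group on C9 to spread that charge and to make O5 a better leaving group. It reasoned that N3 would feel the nitro group only inductively, so the loss of nucleophilicity should not cancel that gain. The cyclopropyl group was thought to be a weak donor that would make O5 a poorer leaving group. The forecaster concluded that the nitro member would have the lower barrier and guessed the size of the gap between the two.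

The level is ωB97M-V/def2-TZVP//B3LYP-D3(BJ)/def2-SVP in the gas phase and the energies are given in electronic energy, unless something else is named; a barrier is counted from the minimum at the reactant end of the path. On the order of the two barriers, the blind forecast that the nitro member would have the lower barrier holds: the barrier in electronic energy above the minimum at the reactant end of the path at ωB97M-V/def2-TZVP//B3LYP-D3(BJ)/def2-SVP in the gas phase for the nitro member, 7.9 kcal/mol, is lower than that for the cyclopropyl member, 11.1 kcal/mol. The blind forecast of 3.0 kcal/mol for the gap by which the nitro member would lie below the other, both barriers taken in electronic energy above the minimum at the reactant end of the path at ωB97M-V/def2-TZVP//B3LYP-D3(BJ)/def2-SVP in the gas phase, came out 0.2 kcal/mol too small, which counts as a hit. Set side by side, the barrier in electronic energy above the minimum at the reactant end of the path at ωB97M-V/def2-TZVP//B3LYP-D3(BJ)/def2-SVP in the gas phase of the cyclopropyl member lies 3.2 kcal/mol above that of the nitro member.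

Now let us look inside each transition state. The bond that breaks is O5-C8, so take that one up now. O5-C8 at the transition state of the nitro member, 1.63 Å, is longer than that bond at the transition state of the cyclopropyl member, 1.56 Å. The bond that forms is N3-C8. N3-C8 at the transition state of the cyclopropyl member, 1.84 Å, is shorter than that bond at the transition state of the nitro member, 1.92 Å.

To follow how far the bonds have changed, note that the bond orders are of Wiberg's kind, in the IAO basis, at B3LYP-D3(BJ)/def2-SVP. The mean share of their change in bond order that the two forming and breaking bonds have made at the transition state of the nitro member, 39%, and that at the transition state of the cyclopropyl member, 37%, are about the same. As for the place on the path, the transition state is early in both members. How evenly do the two bonds change? The synchronicity at the transition state of the cyclopropyl member, 0.86, is smaller than that at the transition state of the nitro member, 0.93. And where does the step end? The reaction energy in electronic energy between the minima at the two ends of the path at ωB97M-V/def2-TZVP//B3LYP-D3(BJ)/def2-SVP in the gas phase for the cyclopropyl member, -4.3 kcal/mol, is higher than that for the nitro member, -6.6 kcal/mol.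

Does the N3-C8 distance at the transition state go along with the barrier here?

In this pair the lower barrier in electronic energy above the minimum at the reactant end of the path at ωB97M-V/def2-TZVP//B3LYP-D3(BJ)/def2-SVP in the gas phase goes with the longer N3-C8 distance at the transition state.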